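The bonds to be made and broken are read from the reaction as drawn, `CC(C)(C)[C:2]1=[CH:9][CH2:5][O:7][S@@:1](=O)[CH2:6]1>>CC(C)(C)[C:2]([CH:9]=[CH2:5])=[CH2:6].O=[S:1]=[O:7]`. On the left stands one molecule, the sultine `CC(C)(C)[C:2]1=[CH:9][CH2:5][O:7][S@@:1](=O)[CH2:6]1`, a six-membered ring of four carbon atoms, one oxygen and one sulfur. On the right stand two, the diene `[CH2:5]=[CH:9][C:2](=[CH2:6])C(C)(C)C` and sulfur dioxide `O=[S:1]=[O:7]`. The step drawn here, read from left to right, is a retro-hetero-Diels-Alder loss of sulfur dioxide from a sultine to a diene. The ring of the sultine can be walked atom by atom. S1 is bonded to the methylene carbon C6, and C6 to C2. C2 is double-bonded to C9, C9 is bonded to the methylene carbon C5, C5 is bonded to O7, and O7 closes the ring at S1. Two bonds break: C6-S1 and C5-O7. Each of them joins a methylene carbon to a ring heteroatom. No pair of atoms that is unbonded in the sultine ends up bonded, and the new connections are all changes of order. The chain C6, C2, C9, C5 stays connected and becomes the diene. C6-C2 rises to a double bond. C9-C5 rises to a double bond. C2-C9 drops to a single bond. The fragment that leaves holds S1 and O7, and O7-S1 rises to a double bond. S1 also carries a second oxygen, doubly bonded to sulfur in the sultine and in sulfur dioxide alike. S1 is drawn with a defined configuration, which has no counterpart in the product sulfur dioxide. Among the carbons, C2 bears the one substituent of the chain, a tert-butyl group, and it keeps that group as an inner carbon of the diene, next to the methylene end C6. C9, the other inner carbon, bears one hydrogen. C5 and C6 bear two hydrogens each and become the two methylene ends of the diene. At the saddle point S1, C6, C2, C9, C5 and O7 form a ring of six atoms, and the shape of the transition state is exo. How far have C6-S1 and C5-O7 come at that point of the path?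

At B3LYP-D3(BJ)/def2-SVP in the gas phase: electronic energies, counted from the minimum at the reactant end of the path; a bond's progress is the share made of its change in Wiberg bond order between the path's two ends. 19.2 kcal/mol up to the saddle point, +6.6 kcal/mol from end to end of the path. At the saddle point C6-S1 measures 2.28 Å (bond order 0.42) and C5-O7 measures 2.02 Å (bond order 0.36). On the mean the two breaking bonds have come 57% of their way at the saddle point; the 63 steps of its class computed alike show a median of 56%, eight of ten between 52% and 57%: this step lies at the upper edge of that span, within a point of its end. Cut in two at their median reaction energy, +7.4 kcal/mol, these steps part so: the less uphill half has its saddle points at a median of 54%, the other half at 56%: in this class the bonds have come less far at the saddle points of the less uphill steps; this step is of the less uphill half. Three classes computed alike, in the order of their median reaction energies, each with that median and with the median of how far the bonds have come at its saddle points: 68 steps of the kind a diimide reduction of an alkyne: -89.5 kcal/mol, 15%; 616 steps of the kind a hetero-Diels-Alder reaction of a diene with a heterodienophile: -15.4 kcal/mol, 43%; this step's own class, 63 steps: +7.4 kcal/mol, 56%. A next step of this step's class has 4 points to allow for around the class's median: eight of ten or more of its steps keep within that; less far the less uphill that next step is.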